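Question: for the ring-closing addition of `[O-][N+]#CCl` to `CO/C=C/[N+](=O)[O-]`, how high is the barrier, and how does the number differ between the levels of theory applied to one set of optimised structures?

Answer. Start with the structures as drawn. In `Cl[C:1]#[N+:6][O-:9]` the carbon C1 carries a chlorine atom and is triply bonded to N6, which bears a formal positive charge. N6 is singly bonded to O9, which bears a formal negative charge. In `CO/[CH:8]=[CH:4]/[N+](=O)[O-]` the two alkene carbons each carry one hydrogen and one further group: a methoxy group sits on C8 and a nitro group sits on C4. The product `CO[C@H:8]1[C:1](Cl)=[N:6][O:9][C@@H:4]1[N+](=O)[O-]` tells which atoms must meet. C1-C8 forms and O9-C4 forms, so a ring of five atoms closes in the product. C1-N6 drops to a double bond, and C8-C4 drops to a single bond. The methoxy carbon ends up next to the chlorine-bearing carbon, and the nitro carbon ends up bonded to the ring oxygen.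

At the saddle point the reacting atoms C1, N6, O9, C4 and C8 form a ring of five atoms. The saddle point and the minima on both sides were optimised at B3LYP-D3(BJ)/def2-SVP in the gas phase; every other level is a single point on those structures.

What does the climb cost, and what does the step release? On conventions, barriers are counted from the separated molecules; unless something else is named they are given in electronic energy, in the gas phase, at B3LYP-D3(BJ)/def2-SVP. At the geometry's own level the calculation finds an 8.7 kcal/mol barrier in electronic energy above the separated molecules at B3LYP-D3(BJ)/def2-SVP in the gas phase. Beside it stands a reaction energy in electronic energy between the separate, relaxed molecules of the two sides at B3LYP-D3(BJ)/def2-SVP in the gas phase that comes to -42.5 kcal/mol.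

What does the other basis set give with the name of the functional kept? The single points yield a 6.2 kcal/mol barrier in electronic energy above the separated molecules at B3LYP-D3(BJ)/6-31G(d)//B3LYP-D3(BJ)/def2-SVP in the gas phase. Against the starting level, going from B3LYP-D3(BJ)/def2-SVP to B3LYP-D3(BJ)/6-31G(d)//B3LYP-D3(BJ)/def2-SVP, in electronic energy in the gas phase, lowers the barrier, counted from the separated molecules, by 2.4 kcal/mol. The two sides are separated by a reaction energy in electronic energy between the separate, relaxed molecules of the two sides at B3LYP-D3(BJ)/6-31G(d)//B3LYP-D3(BJ)/def2-SVP in the gas phase that comes to -47.8 kcal/mol.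

Next comes the second functional by name, with the first basis set. Here the computed result is a 9.1 kcal/mol barrier in electronic energy above the separated molecules at PBE0-D3(BJ)/def2-SVP//B3LYP-D3(BJ)/def2-SVP in the gas phase. In this case going from B3LYP-D3(BJ)/def2-SVP to PBE0-D3(BJ)/def2-SVP//B3LYP-D3(BJ)/def2-SVP, in electronic energy in the gas phase, moves the barrier, counted from the separated molecules, by 0.4 kcal/mol, which counts as about the same. This goes with a reaction energy in electronic energy between the separate, relaxed molecules of the two sides at PBE0-D3(BJ)/def2-SVP//B3LYP-D3(BJ)/def2-SVP in the gas phase that comes to -48.4 kcal/mol.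

The remaining level differs in both parts of its name. For the whole step it has a reaction energy in electronic energy between the separate, relaxed molecules of the two sides at ωB97X-D/def2-TZVP//B3LYP-D3(BJ)/def2-SVP in the gas phase that comes to -44.8 kcal/mol. For the climb it has a 16.5 kcal/mol barrier in electronic energy above the separated molecules at ωB97X-D/def2-TZVP//B3LYP-D3(BJ)/def2-SVP in the gas phase. As for the shift, going from B3LYP-D3(BJ)/def2-SVP to ωB97X-D/def2-TZVP//B3LYP-D3(BJ)/def2-SVP, in electronic energy in the gas phase, raises the barrier, counted from the separated molecules, by 7.9 kcal/mol.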